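`[Au+:2]<-1(<-[C:1]2N(C=CN2c2c(C)cccc2C)c2c(cccc2C)C)<-[C:5](c2c([NH2:4])c(Oc3ccc(cc3)CNc3ccc(Br)cc3)c(Cl)cc2)#[C:3]1C`

The organic partner is an alkyne, C5-C3, held side-on on Au2, with a methyl group on C3 and an aryl ring on C5. That ring carries N4 as an amino group on the carbon next to the alkyne, then a phenoxy group, then a chlorine. The phenoxy ring leads at its para position through a methylene and a secondary amine to a para-bromophenyl group. Here is the step: `[Au+:2]<-1(<-[C:1]2N(C=CN2c2c(C)cccc2C)c2c(cccc2C)C)<-[C:5](c2c([NH2:4])c(Oc3ccc(cc3)CNc3ccc(Br)cc3)c(Cl)cc2)#[C:3]1C>>[Au:2]([C:5]1=[C:3]([NH2+:4]c2c1ccc(c2Oc1ccc(CNc2ccc(Br)cc2)cc1)Cl)C)<-[C:1]1N(C=CN1c1c(C)cccc1C)c1c(C)cccc1C`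

In the starting complex Au2 bears a dixylyl imidazolylidene carbene. The step is the attack of an ortho heteroatom on an aryl alkyne bound to gold. By the drawing, C3-N4 forms while Au2-C3 breaks. After the step, a five-membered ring holds N4, C3, C5 and two aryl carbons, with gold on C5 and two hydrogens on N4. OrbMol v2 (a neural network potential) produced both geometries and energies. The whole is a singly charged cation, computed without a counterion.

The forecaster had the structures, the type of step, the method and a remark on the start, and no number. The forecaster took the strongly donating carbene to make the cationic gold a moderate activator rather than a fierce one, with little steric penalty at the alkyne. Ring geometry, it reasoned, dictated attack at the methyl-bearing C3 while gold slid onto C5 to become a vinyl sigma bond. The forecaster judged N4 a weak aniline nitrogen, further deactivated by the neighbouring aryloxy group and the chlorine, and it reasoned that the endo closure forced a strained approach with the nitrogen's lone pair turned out of conjugation with the ring, which pushed the barrier up, though bending of the coordinated alkyne helped. The end gained a strong carbon-nitrogen sigma bond, a gold-carbon sigma bond and a five-membered framework that the forecaster mistook for aromatic (N4 has no lone pair left to give that ring), but the forecaster counted the charge on a non-aromatic ammonium nitrogen as costly in the gas phase. The neighbouring aryloxy oxygen, it thought, offered some relief through a hydrogen-bond contact to the ammonium hydrogens, and it called the step moderately downhill. It pictured the saddle point as early to central, with gold already slipped toward C5.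

Now the calculation, energies first. OrbMol v2 approximates ωB97M-V/def2-TZVPD; a small network taught at that level on similar steps corrected its electronic energies. Zero-point energy is left out of the electronic energies. The scale is gas-phase electronic energy, from the starting minimum. The step costs a climb of 24.6 kcal/mol to the saddle point. One initial conformer underlies the barrier. The guess for the barrier, 14.0 kcal/mol, ended up 10.6 kcal/mol too low.

The end lies 7.5 kcal/mol above the start. From the end, this step has a return barrier of 17.1 kcal/mol. On the end minus the start the forecaster offered -8.0 kcal/mol, which is 15.5 kcal/mol too low.

On to the geometry, starting with gold sliding along the alkyne. At the transition state Au2-C5 stands at 2.10 Å; it is 2.28 Å before the step and 2.04 Å after the step. At the saddle point the angle Au2-C5-C3 comes to 102°; it is 71° before the step and 120° after the step. The angle C1-Au2-C5 is 159° in the transition state and 152° after the step. The alkyne itself comes next. C5-C3 runs from 1.23 Å through 1.27 Å at the saddle point to 1.34 Å.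

Last, the two bonds the forecast put lengths on. C3-N4 is 2.08 Å at the saddle point and 1.52 Å after the step. On C3-N4 at the transition state the forecaster offered 2.05 Å, which is 0.03 Å too short. Au2-C3 passes from 2.21 Å through 2.67 Å at the transition state to 2.96 Å. For Au2-C3 in the transition state the forecast stood at 2.65 Å, 0.02 Å too short.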